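Look at the groups on and next to the reacting atoms in this reaction: `C/[N:3]=[C:5](\C(F)F)[O:4][C:1](C)=O>>C[N:3]([C:5](C(F)F)=[O:4])[C:1](C)=O`. The step drawn here, read from left to right, is a Mumm rearrangement. What do you find on the left? N3 carries a methyl group and is double-bonded to C5. C5 carries a difluoromethyl group and a single bond to O4. O4 links C5 to C1, the carbon of an acetyl group, and C1 bears a methyl group and a carbonyl oxygen of its own. You are looking at an open chain, and neither side of the drawing has a ring. And on the right? You have an imide: N3 has three single bonds, to its methyl group, to C1 and to C5, and so it holds two acyl groups, the acetyl group at C1 and a difluoroacetyl group at C5. Where is O4 now? It is the carbonyl oxygen of that difluoroacetyl group, bound to C5 alone. Which bonds change? N3-C1 is new on the product side, and O4-C1 is gone: C1 passes from O4 to N3. C5-O4 rises to a double bond, and C5-N3 drops to a single bond. One set of geometries, optimised at B3LYP-D3(BJ)/def2-SVP, serves both levels; the energies are electronic, in the gas phase; a reaction energy is the difference between the reactant and the product, each at its lowest located minimum. For this step the calculation gives a reaction energy of -19.0 kcal/mol at B3LYP-D3(BJ)/def2-SVP and of -15.6 kcal/mol at ωB97M-V/def2-TZVP; that is a shift of +3.4 kcal/mol. For this class (155 counted steps), the same change of level shifts the reaction energy by +2.3 kcal/mol in the median, by +1.5 kcal/mol to +3.1 kcal/mol in eight of ten; this step is among those counted and lies over that span. For a further step in this class, add 2.3 kcal/mol to the value at B3LYP-D3(BJ)/def2-SVP, and the result estimates that step's reaction energy at ωB97M-V/def2-TZVP, give or take 0.8 kcal/mol, that span's farthest reach from its median; that margin is on the change of level alone. This step by the rule: -19.0 kcal/mol plus 2.3 kcal/mol comes to -16.7 kcal/mol; the calculation at ωB97M-V/def2-TZVP has -15.6 kcal/mol; the difference, 1.1 kcal/mol, is outside the margin; the rule aside, 3.4 kcal/mol separates the value at B3LYP-D3(BJ)/def2-SVP from the value at ωB97M-V/def2-TZVP.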